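What can be read off the drawing before any energy is asked for? In `C[CH:3](C)[Br:2]` the carbon C3 carries a bromine, one hydrogen and two methyl groups. The other partner, `[OH-:8]`, is a small anion with its formal charge on O8. On the way to `C[CH:3](C)[OH:8]` and `[Br-:2]` O8-C3 forms and C3-Br2 breaks, and the formal charge ends on Br2.

How high would one put the climb from the drawing alone? The forecaster reasoned that the two methyl groups on C3 would hinder the approach of the anion. It thought that the same groups would steady some positive character at the carbon and so offset a part of that cost. Bromide was expected to leave at little cost. The forecaster argued that the small anion would be well stabilised by the polar medium while alone, so that giving this up should add to the barrier. For the reaction energy the forecaster reasoned that a stronger bond would replace a weaker one, and that the charge would be better spread on the large halide.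

Which convention has to be fixed before a number means anything? Here the level is ωB97M-V/def2-TZVP//B3LYP-D3(BJ)/ma-def2-SVP (with p functions on hydrogen) in a conductor-like polarizable continuum model of acetonitrile and the energies are given in electronic energy, unless something else is named; a barrier is counted from the separated molecules; the geometries were optimised in that medium too. On that footing the saddle point stands for a barrier of 7.2 kcal/mol in electronic energy above the separated molecules at ωB97M-V/def2-TZVP//B3LYP-D3(BJ)/ma-def2-SVP (with p functions on hydrogen) in a conductor-like polarizable continuum model of acetonitrile. As to the height, the blind forecast of 22.0 kcal/mol for the barrier in electronic energy above the separated molecules at ωB97M-V/def2-TZVP//B3LYP-D3(BJ)/ma-def2-SVP (with p functions on hydrogen) in a conductor-like polarizable continuum model of acetonitrile lies 14.8 kcal/mol over the calculated value. The blind forecast of -40.0 kcal/mol for the reaction energy in electronic energy between the separate, relaxed molecules of the two sides at ωB97M-V/def2-TZVP//B3LYP-D3(BJ)/ma-def2-SVP (with p functions on hydrogen) in a conductor-like polarizable continuum model of acetonitrile lies 15.5 kcal/mol over the calculated value.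

What does the kind of energy do to this figure? As a start, going from electronic energy to electronic energy with zero-point energy at B3LYP-D3(BJ)/ma-def2-SVP (with p functions on hydrogen) in a conductor-like polarizable continuum model of acetonitrile moves the barrier, counted from the separated molecules, by 0.1 kcal/mol, which counts as about the same. The enthalpy of activation is the difference in heat content between the saddle point and the starting point, thermal terms included. For that step, going from electronic energy to enthalpy at B3LYP-D3(BJ)/ma-def2-SVP (with p functions on hydrogen) in a conductor-like polarizable continuum model of acetonitrile moves the barrier, counted from the separated molecules, by 0.1 kcal/mol, which counts as about the same. With free energy comes a different matter: going from electronic energy to free energy (harmonic, 1 atm) at B3LYP-D3(BJ)/ma-def2-SVP (with p functions on hydrogen) in a conductor-like polarizable continuum model of acetonitrile raises the barrier, counted from the separated molecules, by 7.6 kcal/mol. Which treatment of the soft vibrations, and which standard state, is meant? With both chosen, the calculation arrives at a barrier of 13.0 kcal/mol in free energy (low modes after Grimme, 1 M) above the separated molecules at ωB97M-V/def2-TZVP//B3LYP-D3(BJ)/ma-def2-SVP (with p functions on hydrogen) in a conductor-like polarizable continuum model of acetonitrile.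

And from where is the count taken? The two partners can meet in a complex ahead of the saddle point, and from there the same saddle point means a barrier of 11.4 kcal/mol in electronic energy above the complex of the two partners at ωB97M-V/def2-TZVP//B3LYP-D3(BJ)/ma-def2-SVP (with p functions on hydrogen) in a conductor-like polarizable continuum model of acetonitrile. At the level of the geometries, counted from the complex of the two partners the barrier in electronic energy at B3LYP-D3(BJ)/ma-def2-SVP (with p functions on hydrogen) in a conductor-like polarizable continuum model of acetonitrile is 1.7 kcal/mol higher than counted from the separated molecules. One caution: in a basis of this size each partner borrows the other's basis functions once the two are close, which lowers the complex and the transition state by a few kcal/mol against the separated molecules (basis-set superposition).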